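An isopropyl group on an ether oxygen, and a methyl group, a hydrogen and a hydroperoxide group on the neighbouring carbon: these are what the drawn structures place at the reacting atoms of `C[CH:8](C)[O:1][C@@H:4](C)[O:5]O>>C[CH:4]=[O:1].C[CH:8](C)[O:5]O`. A class means here the same pattern of bonds that form, break or change their order, between the same elements; its members are steps of two public data sets, computed anew.

The reactant `C[CH:8](C)[O:1][C@@H:4](C)[O:5]O` is a hydroperoxide in which one carbon, C4, carries two oxygens. O1 links C4 to C8, the central carbon of the isopropyl group, and C8 bears two methyl groups and a hydrogen. O5 is the inner oxygen of the hydroperoxide group; its outer oxygen bears a hydrogen and carries no label. C4 is a stereocentre as drawn. All species are neutral, with no formal charges. The four reacting atoms are linked as a chain in the sequence C8, O1, C4, O5. C8-O1 breaks and C8-O5 forms, so the isopropyl group passes from O1 to O5. In the same step C4-O5 breaks and C4-O1 rises to a double bond. At the saddle point the reacting atoms form a ring of four atoms. The oxygen-oxygen bond, the carbon-hydrogen bonds and the bonds to the methyl groups stay as drawn, and no hydrogen passes between atoms. The step gives two molecules: `C[CH:4]=[O:1]`, acetaldehyde, in which the new carbonyl carbon C4 has lost its stereocentre, and `C[CH:8](C)[O:5]O`, isopropyl hydroperoxide, in which the peroxide unit now stands on C8.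

Gas phase, electronic energies, barriers from the minimum at the reactant end of the path; the geometries come from B3LYP-D3(BJ)/def2-SVP. The barrier of this step: 64.3 kcal/mol at B3LYP/def2-SVP; 63.9 kcal/mol at B3LYP-D3(BJ)/def2-SVP; the move, -0.4 kcal/mol. Its class, 112 steps computed alike, has a median of -0.7 kcal/mol for that change, with eight of ten from -1.5 kcal/mol to -0.1 kcal/mol: this step lies inside that span. Add the class's median to a barrier at B3LYP/def2-SVP: in eight of ten or more of these steps the sum lay within 0.8 kcal/mol of the barrier at B3LYP-D3(BJ)/def2-SVP; on a next step of the class allow for as much. For this step too the sum came within the allowance: 63.6 kcal/mol, 0.3 kcal/mol from its barrier at B3LYP-D3(BJ)/def2-SVP; without the median added the miss is 0.4 kcal/mol; this step is one of the 112 steps counted.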